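Notes to self, reading the drawing: `OC(C1C[C@@H]([C@H]([C@@H](C=1)[N:9]1CC(C1)(CC)CC)NC(=O)C)N)=O.C[CH2:4][Br:3]>>C(=O)(C)N[C@H]1[C@@H](C=C(C[C@@H]1N)C(O)=O)[N+:9]1([CH2:4]C)CC(CC)(C1)CC.[Br-:3]`. The substrate holds a four-membered ring with one nitrogen, and the ring carbon across from that nitrogen carries two ethyl groups. Its other ring is a cyclohexene. N9 is the nitrogen of the azetidine ring, and its third bond goes to a carbon of the cyclohexene. That carbon has the alkene on one side, and the far alkene carbon bears the carboxylic acid. On its other side sits the carbon with the acetamide group, and the next ring carbon along bears a primary amine. C4 is the methylene carbon of the bromoethane, with a methyl group and Br3 on it.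

N9-C4 forms and C4-Br3 breaks. In the product, N9 carries four carbon substituents and a formal positive charge, and bromide stands alone as the anion. In kind, the step is an SN2 attack on an alkyl halide by a tertiary amine.

What are the two bond lengths at the transition state, and how stretched is the carbon-bromine bond? In the reactant, the bromoethane has C4-Br3 at 1.96 Å at the reactant end. The optimised saddle point has 2.07 Å for N9-C4 and 2.55 Å for C4-Br3 at the saddle point. How close to a straight line do the three reacting atoms stand? The computed structure has an angle N9-C4-Br3 of 153° at the transition state. In the product, the computation returns an N9-C4 length of 1.52 Å at the end of the path.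

How much bonding does each of the two bonds have at the saddle point? The charges and the Wiberg bond orders come from GFN2-xTB. The calculation shows an N9-C4 bond order of 0.31 at the saddle and a C4-Br3 bond order of 0.54. Which partner gives electrons? In the calculation, the substrate has given up charge at the transition state, and the bromoethane has taken up charge at the saddle point.

How high is this step? Barriers count from the two partners' complex, as gas-phase electronic energy, if nothing else is said. The neural network potential OrbMol v2 yielded the structures and energies. For this step the computation returns a 34.3 kcal/mol barrier. The barrier rests on a single initial conformer. The potential aims to copy ωB97M-V with def2-TZVPD.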